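The 3-fluorophenyl member is `C[C:3](=[O:5])[N:7](c1cccc(F)c1)[SiH3:4]>>C/[C:3]([O:5][SiH3:4])=[N:7]\c1cccc(F)c1`, and the ethyl member is `CC[N:7]([SiH3:4])[C:3](C)=[O:5]>>CC/[N:7]=[C:3](\C)[O:5][SiH3:4]`. The two reactions shown share their class: either one, taken from left to right as drawn, is a 1,3-shift of a silyl group from nitrogen to oxygen.

Both members share a reacting frame: O5, C3, N7 and Si4, with a methyl group on C3 and three hydrogens on Si4. Each side of each reaction is one neutral molecule, and the right-hand molecule is an isomer of the left-hand one. On the left-hand side, N7 carries Si4, C3 and the varied group, and C3 carries O5 through a double bond. On the right-hand side, Si4 stands on O5: the Si4-O5 bond forms and the Si4-N7 bond is lost. N7-C3 rises to a double bond, and C3-O5 drops to a single bond. The one group changed from one member to the other is the substituent on N7, an atom whose bonds change, and it stands there on both sides. In the 3-fluorophenyl member a ring carbon is bonded to N7, and the fluorine stands further off, at the meta position, two ring bonds from that carbon. In the ethyl member a methylene carbon is bonded to N7, with the methyl end one bond further off.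

The structures of reactants and products were optimised once, at B3LYP-D3(BJ)/def2-SVP, and both levels use them; only the level changes; the reaction energies stay electronic and in the gas phase; reaction energies are ranked with their signs, the more negative being the lower, and not ranked at 1.0 kcal/mol or less apart; a reaction energy is, for both members, the difference between the reactant and the product, each at its lowest located minimum, left-hand side subtracted from right-hand side. The 3-fluorophenyl member has a reaction energy of 2.4 kcal/mol at B3LYP-D3(BJ)/def2-SVP, the ethyl member one of 5.8 kcal/mol, so that the 3-fluorophenyl member lies 3.4 kcal/mol lower. At B3LYP-D3(BJ)/def2-TZVP the reaction energy of the 3-fluorophenyl member is 0.7 kcal/mol and that of the ethyl member 4.0 kcal/mol; the 3-fluorophenyl member's reaction energy is the lower of the two, by 3.3 kcal/mol. The difference, the ethyl member's reaction energy less the 3-fluorophenyl member's, is what a formal exchange would cost or give: the ethyl member's reaction forwards together with the 3-fluorophenyl member's backwards. The step from B3LYP-D3(BJ)/def2-SVP to B3LYP-D3(BJ)/def2-TZVP changes the reaction energy of the 3-fluorophenyl member by -1.7 kcal/mol and that of the ethyl member by -1.8 kcal/mol; the difference reads +3.4 kcal/mol at B3LYP-D3(BJ)/def2-SVP and +3.3 kcal/mol at B3LYP-D3(BJ)/def2-TZVP and so changes by 0.1 kcal/mol. For this class the count runs over 244 pairs, which draw on 171 reactions: this change of level shifts a reaction energy by 1.7 kcal/mol and the difference within a pair by 0.2 kcal/mol, median sizes; in eight pairs out of ten the difference changes by at most 0.6 kcal/mol; a lower member is named at B3LYP-D3(BJ)/def2-SVP in 119 pairs; at B3LYP-D3(BJ)/def2-TZVP that member stays lower in 104, gives way in none, and the call is too close in 15; this pair was itself counted for the class. Given a further pair from this class, the difference at B3LYP-D3(BJ)/def2-TZVP can be put equal to the one at B3LYP-D3(BJ)/def2-SVP, a rule that is off by 0.6 kcal/mol or less eight times out of ten; of the 119 ranked pairs the ranking survives in 104; a difference changes by 0.2 kcal/mol in the median, a reaction energy on its own shifts by 1.7 kcal/mol: at least twice as much; agreement between the two settings is counted; the accuracy of either level is a separate matter. Held against that rule, this pair's difference changes by 0.1 kcal/mol, within the rule's 0.6 kcal/mol; at B3LYP-D3(BJ)/def2-SVP as at B3LYP-D3(BJ)/def2-TZVP, the lower reaction energy belongs to the 3-fluorophenyl member.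

How often such an estimate holds was counted on some computed cases of the class; for further cases it may hold less often.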